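Let us start with what the board shows for the 4-methylphenyl member: `[Cl:3][C:2][Cl:9].Cc1ccc(C(C)(C)[C:5]#[CH:4])cc1>>Cc1ccc(C(C)(C)[C:5]2=[CH:4][C@:2]2([Cl:3])[Cl:9])cc1`. On the left stands dichlorocarbene, `[Cl:3][C:2][Cl:9]`, with Cl3 and Cl9 on the divalent carbon C2. Beside it we have the alkyne `[CH:4]#[C:5]C(C)(C)c1ccc(C)cc1`: C4 is the terminal carbon and carries hydrogen, and C5 carries a quaternary carbon with two methyl groups and the 4-methylphenyl ring. Now we make the one change. In `[CH:4]#[C:5]C(C)(C)C(F)(F)F` a trifluoromethyl group takes the place of that ring, and the carbene stays as it is. The quaternary carbon is bonded to C5, and the varied group hangs on that carbon, further off from the reacting atoms. In both members C2-C4 and C2-C5 form. The product of the 4-methylphenyl member, `Cc1ccc(C(C)(C)C2=CC2(Cl)Cl)cc1`, holds a three-membered ring.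

What would we expect from these drawings? The forecaster pictured the carbene as electrophilic, with an empty p orbital that would accept density from the filled pi orbital of the alkyne. The forecaster reasoned that the barrier would follow how much density the triple bond can offer. The forecaster argued that the trifluoromethyl group would drain density through the quaternary carbon and leave a poorer partner for the carbene. The forecaster expected the 4-methylphenyl ring to leave the triple bond close to an ordinary alkyl-substituted alkyne. The forecaster reasoned that the saturated carbon in between would damp the effect. The forecaster expected the 4-methylphenyl member to have the lower barrier.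

What follows is electronic energy at ωB97M-V/def2-TZVP on geometries from B3LYP-D3(BJ)/def2-SVP in the gas phase wherever nothing else is named, with each barrier counted from the separated molecules. The blind forecast that the 4-methylphenyl member would have the lower barrier holds: the barrier in electronic energy above the separated molecules at ωB97M-V/def2-TZVP//B3LYP-D3(BJ)/def2-SVP in the gas phase for the trifluoromethyl member, 3.1 kcal/mol, is higher than that for the 4-methylphenyl member, 1.7 kcal/mol. On the size of the gap, the blind forecast of 1.5 kcal/mol for the gap by which the 4-methylphenyl member would lie below the other, both barriers taken in electronic energy above the separated molecules at ωB97M-V/def2-TZVP//B3LYP-D3(BJ)/def2-SVP in the gas phase, came out 0.1 kcal/mol too large, which counts as a hit. Set side by side, the barrier in electronic energy above the separated molecules at ωB97M-V/def2-TZVP//B3LYP-D3(BJ)/def2-SVP in the gas phase of the 4-methylphenyl member lies 1.4 kcal/mol below that of the trifluoromethyl member.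

Let us look at each transition state now. Bond orders are Wiberg bond orders in the IAO basis and charges are IAO charges, at B3LYP-D3(BJ)/def2-SVP. The transition state is early in both members. Taking the two new bonds and the atoms they join, the two members are about the same in the share of its change in bond order that C2-C4 has made, the share of its change in bond order that C2-C5 has made, the charge on C2 and the charge on C5, all at the transition state. One atom still asks for a look. At the terminal carbon, the charge on C4 at the transition state of the trifluoromethyl member, -0.17 e, is more positive than that at the transition state of the 4-methylphenyl member, -0.20 e.

Where does the step end? The reaction energy in electronic energy between the separate, relaxed molecules of the two sides at ωB97M-V/def2-TZVP//B3LYP-D3(BJ)/def2-SVP in the gas phase for the trifluoromethyl member, -68.4 kcal/mol, and that for the 4-methylphenyl member, -68.7 kcal/mol, are about the same.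

How do the two barriers look at the level of the geometries? The barrier in electronic energy above the separated molecules at B3LYP-D3(BJ)/def2-SVP in the gas phase for the 4-methylphenyl member, -3.4 kcal/mol, is lower than that for the trifluoromethyl member, -1.9 kcal/mol.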